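`O=[CH:7]/[CH:3]=[N:2]/O`

The starting molecule has two groups on neighbouring atoms: an aldehyde group, with C7 carrying its oxygen and H7, and an oxime group, with C3 doubly bonded to N2 and a hydroxyl group on N2. The step as drawn is `O=[CH:7]/[CH:3]=[N:2]/O>>O=[C:7]=[CH:3][NH:2]O`. The bonds that change in this step: a hydrogen-nitrogen bond forms, a carbon-hydrogen bond breaks, a carbon-carbon single bond becomes a double bond and a carbon-nitrogen double bond becomes a single bond; the members of its class, steps that start from one molecule, drawn from two public data sets and recomputed here, share this pattern. Of a structure only the changing bonds, and which of them have an atom in common, decide on membership; 8 non-hydrogen atoms is the largest member's size. Glyoxal mono-oxime, the reactant, is an open chain of five non-hydrogen atoms, and C7, C3 and N2 are the middle three. C3 carries one hydrogen of its own and links the two groups. H7 is the aldehyde hydrogen, the only hydrogen on C7. N2 has none in the reactant; its neighbours are C3 and the hydroxyl oxygen. C3 stands between C7 and N2, and these two end atoms of the stretch are not bonded to each other. In the same step the C7-H7 bond breaks and the N2-H7 bond forms. C7-C3 rises to a double bond, and C3-N2 drops to a single bond. At the saddle point H7, C7, C3 and N2 form a ring of four atoms. What is new in the product is a ketene unit, with C7 double-bonded to both its oxygen and C3, and a hydroxylamine nitrogen, with N2 bearing the former H7. In this class one molecule passes through the saddle point; level, geometries and harmonic frequencies: B3LYP-D3(BJ)/def2-SVP; an ideal gas, 298.15 K, 1 atm; barriers count from the minimum at the reactant end of the path. A Gibbs free energy of activation adds to the electronic barrier the changes in zero-point energy, thermal enthalpy and, times minus the temperature, entropy. This step's barrier goes from 71.5 kcal/mol in electronic energy to 67.7 kcal/mol in free energy: by -3.8 kcal/mol. In the 89 steps counted for this class the median correction is -3.9 kcal/mol, four in five from -4.6 kcal/mol to -3.3 kcal/mol; this step's correction lies inside that range. An estimate for a further step of the class: its electronic barrier with 3.9 kcal/mol taken off, give or take 0.7 kcal/mol; at least four counted steps in five bear that out. For this step the median correction gives 67.6 kcal/mol, the computed barrier 67.7 kcal/mol: a gap of 0.1 kcal/mol, inside the margin.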